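In `COc1ccc([C:5]#[N+:4][C-:8](C)[C:3](C)=[O:1])cc1>>COc1ccc(-[c:5]2[n:4][c:8](C)[c:3](C)[o:1]2)cc1` no bond has to be broken outright: the bond to be made is C5-O1, and C5-N4, C3-O1 and C8-C3 change their order. The step drawn here, read from left to right, is a ring closure of a C-acyl nitrile ylide to an oxazole.

The reactant `COc1ccc([C:5]#[N+:4][C-:8](C)[C:3](C)=[O:1])cc1` is an open chain of five reacting atoms, with C5 and O1 at its two ends. C5 is the nitrile carbon; it bears a para-methoxyphenyl group and is drawn with a triple bond to N4, which carries a formal positive charge. On its other side N4 is bonded to C8, the ylide carbon, which carries the formal negative charge and bears a methyl group. C8 is bonded in turn to C3, the acyl carbon, which bears a second methyl group and is double-bonded to the carbonyl oxygen O1. The two formal charges on neighbouring atoms leave the molecule neutral overall.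

In the product `COc1ccc(-[c:5]2[n:4][c:8](C)[c:3](C)[o:1]2)cc1` the new C5-O1 bond closes a five-membered ring, an oxazole that holds O1, C5, N4, C8 and C3, and the formal charges are gone. C5 now bears the para-methoxyphenyl group between O1 and N4, and C5-N4 is drawn as a double bond. C3-O1 drops to a single bond, and C8-C3 rises to a double bond, with a methyl group on each of its carbons.

The geometries come from B3LYP-D3(BJ)/def2-SVP; the barriers, electronic energies in the gas phase, count from the reactant at its lowest located minimum. 1.6 kcal/mol at B3LYP-D3(BJ)/def2-SVP, 2.2 kcal/mol at B3LYP-D3(BJ)/def2-TZVP: this step's barrier moves by +0.6 kcal/mol between the two. In its class 53 steps are computed alike, median move +0.3 kcal/mol; between -0.2 kcal/mol and +0.7 kcal/mol fall eight of ten moves: this step lies inside that span. Little comes from the class's median move, +0.3 kcal/mol, so look to the allowance; the B3LYP-D3(BJ)/def2-TZVP barrier of a next step computed alike is estimated from its B3LYP-D3(BJ)/def2-SVP barrier by adding the class's median, and 0.5 kcal/mol is the allowance: no fewer than eight of ten counted steps lay within the allowance. With nothing added this step's barriers at B3LYP-D3(BJ)/def2-SVP and at B3LYP-D3(BJ)/def2-TZVP lie 0.6 kcal/mol apart; with the median added the sum reads 1.9 kcal/mol and misses by 0.3 kcal/mol: within the allowance. None of the 53 steps counted is this step.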